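`CCc1cc(C)[c:3]([N:9]=[N+:1]=[N-:5])[n:6]c1`

A: The azide group sits on C3, and C3 is bonded to the ring nitrogen N6. The other ring neighbour of C3 carries a methyl group, and an ethyl group stands further round the ring. The reaction as drawn is `CCc1cc(C)[c:3]([N:9]=[N+:1]=[N-:5])[n:6]c1>>CCc1cc(C)[c:3]2[n:6](c1)[n:5][n:1][n:9]2`.
B: Which atoms have to meet?
A: The end nitrogen of the azide, N5, and the ring nitrogen N6: the bond N6-N5 forms. No bond is drawn as breaking.
B: And the new ring?
A: The drawn product has a five-membered ring of one carbon and four nitrogens, fused to the six-membered ring.
The step drawn here, read from left to right, is an azide-tetrazole ring closure.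
B: What would one expect from the structures alone?
A: The forecaster reasoned that the azide must bend for N5 to approach N6. It thought that the bending and the forming bond would set the barrier. The forecaster judged the methyl and ethyl groups to be small effects.
B: And the end point?
A: The forecaster argued that the new ring would bring stabilization, and that the azide and the six-membered ring would each give some up. It expected the closed form to end below the reactant.
B: Then to the calculation. How high is the saddle point?
A: As a convention, unless something else is named, barriers are counted from the reactant at its lowest located minimum and given in electronic energy, in the gas phase, at ωB97M-V/def2-TZVP//B3LYP-D3(BJ)/def2-SVP. The ring closure faces a barrier of 19.3 kcal/mol in electronic energy above the reactant at its lowest located minimum at ωB97M-V/def2-TZVP//B3LYP-D3(BJ)/def2-SVP in the gas phase. The blind forecast of 20.0 kcal/mol for the barrier in electronic energy above the reactant at its lowest located minimum at ωB97M-V/def2-TZVP//B3LYP-D3(BJ)/def2-SVP in the gas phase proved 0.7 kcal/mol too high, which counts as a hit.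
B: That is bare electronic energy. What do the other kinds of energy give?
A: Zero-point energy brings a barrier of 18.8 kcal/mol in electronic energy with zero-point energy above the reactant at its lowest located minimum at ωB97M-V/def2-TZVP//B3LYP-D3(BJ)/def2-SVP in the gas phase. Enthalpy gives a barrier of 18.2 kcal/mol in enthalpy above the reactant at its lowest located minimum at ωB97M-V/def2-TZVP//B3LYP-D3(BJ)/def2-SVP in the gas phase.
B: And free energy?
A: The harmonic treatment gives a barrier of 19.9 kcal/mol in free energy (harmonic, 1 atm) above the reactant at its lowest located minimum at ωB97M-V/def2-TZVP//B3LYP-D3(BJ)/def2-SVP in the gas phase. With low modes after Grimme, the figure is a barrier of 19.6 kcal/mol in free energy (low modes after Grimme, 1 atm) above the reactant at its lowest located minimum at ωB97M-V/def2-TZVP//B3LYP-D3(BJ)/def2-SVP in the gas phase.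
B: What does the standard state do here?
A: A standard state names the reference of a free energy: a fixed pressure for a gas, a fixed concentration for dissolved species. The molar reference gives a barrier of 19.9 kcal/mol in free energy (harmonic, 1 M) above the reactant at its lowest located minimum at ωB97M-V/def2-TZVP//B3LYP-D3(BJ)/def2-SVP in the gas phase. Its counterpart with the low-mode treatment is a barrier of 19.6 kcal/mol in free energy (low modes after Grimme, 1 M) above the reactant at its lowest located minimum at ωB97M-V/def2-TZVP//B3LYP-D3(BJ)/def2-SVP in the gas phase.
B: Now hold the structures and change the level.
A: Keeping the structures of the saddle point and of the minima on both sides as B3LYP-D3(BJ)/def2-SVP gave them, the barrier in electronic energy above the reactant at its lowest located minimum in the gas phase is 19.6 kcal/mol at B3LYP-D3(BJ)/def2-SVP, 19.2 kcal/mol at PBE0-D3(BJ)/def2-TZVP, 20.9 kcal/mol at ωB97X-D/def2-TZVP and 19.3 kcal/mol at ωB97M-V/def2-TZVP.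
B: How do two of these stand beside the level that made the geometries?
A: Set against B3LYP-D3(BJ)/def2-SVP, PBE0-D3(BJ)/def2-TZVP//B3LYP-D3(BJ)/def2-SVP moves the barrier, counted from the reactant at its lowest located minimum, by 0.4 kcal/mol: the two values count as about the same; both barriers are in electronic energy in the gas phase. In the second case, set against B3LYP-D3(BJ)/def2-SVP, ωB97X-D/def2-TZVP//B3LYP-D3(BJ)/def2-SVP raises the barrier, counted from the reactant at its lowest located minimum, by 1.3 kcal/mol; both barriers are in electronic energy in the gas phase.
B: Where does the step lead?
A: The step ends with a reaction energy that comes to -6.5 kcal/mol in electronic energy between the minima at the two ends of the path at ωB97M-V/def2-TZVP//B3LYP-D3(BJ)/def2-SVP in the gas phase. The calculation also has a reaction energy that comes to -6.5 kcal/mol in electronic energy between the reactant and the product, each at its lowest located minimum at ωB97M-V/def2-TZVP//B3LYP-D3(BJ)/def2-SVP in the gas phase. The geometry's own level yields a reaction energy that comes to -0.3 kcal/mol in electronic energy between the minima at the two ends of the path at B3LYP-D3(BJ)/def2-SVP in the gas phase. The blind forecast of -4.0 kcal/mol for the reaction energy in electronic energy between the reactant and the product, each at its lowest located minimum at ωB97M-V/def2-TZVP//B3LYP-D3(BJ)/def2-SVP in the gas phase proved 2.5 kcal/mol too high.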